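In `C1CC(C2([S@H+:3][SiH2-:9])CC2)C1>>C1CC(C2([S:3][SiH3:9])CC2)C1`, the sulfur S3 on the left bears three groups: the hydrogen H3, the silicon Si9 with its two further hydrogens, and a carbon of a cyclopropane ring, and that same ring carbon carries a cyclobutyl group. The step drawn here, read from left to right, is a shift of a hydrogen from sulfur to silicon in the Lewis adduct of a silylene with a single thiol molecule, the second half of the insertion into the S-H bond, computed in the gas phase. The reactant `[SiH2-:9][SH+:3]C1(C2CCC2)CC1` is drawn with formal charges on two neighbouring atoms: plus on S3 and minus on Si9. One bond breaks and one forms between these named atoms: S3-H3 breaks, and Si9-H3 forms. The product `[SiH3:9][S:3]C1(C2CCC2)CC1` is neutral as drawn: S3 now bears two groups, the ring carbon and Si9, and Si9 bears three hydrogens. Gas phase, electronic energies, barriers from the reactant at its lowest located minimum; the geometries come from B3LYP-D3(BJ)/def2-SVP. This step's barrier is 15.9 kcal/mol at B3LYP-D3(BJ)/def2-SVP and 17.5 kcal/mol at B3LYP-D3(BJ)/def2-TZVP: it moves by +1.6 kcal/mol. That move has a median of +1.1 kcal/mol in its class (141 steps computed alike) and runs from +0.3 kcal/mol to +1.5 kcal/mol in eight of ten: this step lies over the upper end of that span. Take what B3LYP-D3(BJ)/def2-SVP gives for the barrier of a next step computed alike, add the class's median, and the result estimates the B3LYP-D3(BJ)/def2-TZVP barrier within an allowance of 0.8 kcal/mol: it held in eight of ten or more of these steps. By themselves this step's two barriers differ by 1.6 kcal/mol; adding the median gives 17.0 kcal/mol and leaves 0.5 kcal/mol: within the allowance; that allowance is the span's longer side from the median: a step can lie beyond the end nearer the median and within the allowance. This step belongs to the 141 steps counted.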